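`Cl[C:1]([CH:3]=[CH2:6])=[CH2:8].COC(=O)[C:5](Cl)=[CH2:2]`

Both reactions start from the same diene, `[CH2:6]=[CH:3][C:1](=[CH2:8])Cl`, with chlorine on C1 and methylene ends at C6 and C8. Both partners carry the methyl ester group on C5 and a methylene end at C2. In both, two bonds form, C6-C5 and C8-C2, and a six-membered ring closes. C3-C1 rises to a double bond, while C6-C3, C1-C8 and C5-C2 each drop to a single bond. At the transition state of both, the reacting atoms form a ring of six atoms; the approach is endo, and the ester carbonyl group is s-cis to the reacting C5-C2 double bond.

One group differs. The chloro member has the partner `[CH2:2]=[C:5](Cl)C(=O)OC`, with chlorine on C5; the fluoro member has `[CH2:2]=[C:5](F)C(=O)OC`, with fluorine on C5. C5 gains a bond in the step: the changed group sits directly on a reacting atom. What does the exchange of halogen do to the barrier? What happens at each of the two new bonds, and what charge sits on the reacting carbons? Where does the step end?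

For the energies, barriers are counted from the separated molecules; unless something else is named they are given in electronic energy, in the gas phase, at ωB97M-V/def2-TZVP//B3LYP-D3(BJ)/def2-SVP. Computed this way, going from the fluoro member to the chloro member lowers the barrier in electronic energy above the separated molecules at ωB97M-V/def2-TZVP//B3LYP-D3(BJ)/def2-SVP in the gas phase by 1.8 kcal/mol, from 18.7 kcal/mol to 16.9 kcal/mol.

Now the two transition states, where charges are IAO charges and bond orders are Wiberg bond orders in the IAO basis, at B3LYP-D3(BJ)/def2-SVP. As to the position on the path, the transition state is early in both members.

The halogen stands on C5, and C6-C5 is the bond to look at next. How long is it in each member? In the optimised structures, C6-C5 at the transition state of the fluoro member, 2.49 Å, is shorter than that bond at the transition state of the chloro member, 2.62 Å. C2 is bonded to C5, and C8-C2 is the other new bond. How long is that one? Here the calculation finds that C8-C2 at the transition state of the fluoro member, 2.08 Å, is longer than that bond at the transition state of the chloro member, 2.02 Å.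

How do the two new bonds stand to each other inside each member? At the transition state of the fluoro member, C6-C5 is less advanced than C8-C2. For the other partner, C8-C2 is further along than C6-C5 at the transition state of the chloro member.

Then the charges, beginning with the carbon that bears the halogen. On this atom, the charge on C5 at the transition state of the chloro member, -0.09 e, is more negative than that at the transition state of the fluoro member, 0.22 e. At the methylene end of the partner, the charge on C2 at the transition state of the fluoro member, -0.28 e, is more negative than that at the transition state of the chloro member, -0.24 e. On the side of the diene, the two members are about the same in the charge on C6 and the charge on C8, all at the transition state.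

The step ends in the two ring products, `COC(=O)[C@]1(Cl)CC=C(Cl)CC1` and `COC(=O)[C@]1(F)CC=C(Cl)CC1`. For these, the reaction energy in electronic energy between the separate, relaxed molecules of the two sides at ωB97M-V/def2-TZVP//B3LYP-D3(BJ)/def2-SVP in the gas phase for the fluoro member, -50.5 kcal/mol, and that for the chloro member, -50.7 kcal/mol, are about the same.

Does the C6-C5 distance at the transition state go along with the barrier in this pair?

In this pair the lower barrier in electronic energy above the separated molecules at ωB97M-V/def2-TZVP//B3LYP-D3(BJ)/def2-SVP in the gas phase goes with the longer C6-C5 distance at the transition state.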